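Bonds to account for in `O=C(C(F)(F)F)[C:4]1=[CH:8][CH2:12][CH2:13][CH:1]=[CH:3]1.O=C1OC(=O)[CH:7]=[CH:11]1>>O=C(C(F)(F)F)[c:4]1[cH:8][cH:12][cH:13][cH:1][cH:3]1.O=C1OC(=O)[CH2:7][CH2:11]1`: H12-C11 and H13-C7 have to be made, H12-C12 and C13-H13 have to be broken. As drawn, from left to right, this step is a transfer of two hydrogens from a dihydroarene to an alkene, drawn as one step.

The left-hand molecule, `O=C([C:4]1=[CH:8][CH2:12][CH2:13][CH:1]=[CH:3]1)C(F)(F)F`, is a six-membered carbon ring; going round it, the atoms are C4, C8, C12, C13, C1, C3. C4-C8 and C1-C3 are drawn as double bonds, and C3 and C4 are directly bonded, so the two double bonds are conjugated. C12 and C13 are the two saturated ring carbons, and they are neighbours. Each is a methylene carbon: H12 is one of the pair on C12, H13 one of the pair on C13. So the two hydrogens that leave sit on adjacent carbons. C8, C1 and C3 each bear one hydrogen. C4 bears none; it carries the trifluoroacetyl group, a ketone carbonyl with a trifluoromethyl group on its other side.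

The partner, `O=C1[CH:11]=[CH:7]C(=O)O1`, is maleic anhydride: a five-membered ring of C7, C11, two carbonyl carbons and one ring oxygen. C11-C7 is drawn as a double bond, and each of these two carbons bears one hydrogen and is bonded to a carbonyl carbon. H12 goes to C11 and H13 goes to C7, so the receiving carbons are adjacent as well. No carbon-carbon bond forms between the two molecules.

C12-C13, C12-C8 and C13-C1 gain double-bond character, and C11-C7 drops to a single bond. What is new on the right: a benzene ring with the trifluoroacetyl group at C4 and one hydrogen left on each of C12 and C13, and succinic anhydride, whose C7 and C11 each bear two hydrogens.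

The geometries come from B3LYP-D3(BJ)/def2-SVP; the barriers, electronic energies in the gas phase, count from the separated molecules. From B3LYP/def2-SVP to B3LYP-D3(BJ)/def2-SVP this step's barrier goes from 27.8 kcal/mol to 18.2 kcal/mol: by -9.6 kcal/mol. Among the 32 steps of its class computed alike the median move is -8.2 kcal/mol; between -10.6 kcal/mol and -5.3 kcal/mol lie eight of ten: this step lies inside that span. What to allow for on a next step of this class computed alike: 2.9 kcal/mol around the barrier at B3LYP/def2-SVP with the class's median added, as in eight of ten or more of these steps. For this step too the sum came within the allowance: 19.6 kcal/mol, 1.4 kcal/mol from its barrier at B3LYP-D3(BJ)/def2-SVP; without the median added the miss is 9.6 kcal/mol; this step is itself among the 32 steps counted. On the same geometries the more reliable ωB97M-V/def2-TZVP gives this step a barrier of 30.1 kcal/mol.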